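I start at the reactant end, with every bond as drawn. The molecule is `C=[CH:7][N:6](C)[C:4](=O)[NH2:5]`. I read off the connections. N6 carries three things: a methyl group, the vinyl carbon C7, and the carbonyl carbon C4. C4 bears the oxygen and the amino nitrogen N5. N5 has two hydrogens and no link to C7.

Now the product end. I see `C[N:6]=[C:4]=O` and `C=[CH:7][NH2:5]`. In the second fragment the amino nitrogen sits on the vinyl carbon. That fixes my list of changes. N5-C7 forms. N6-C7 breaks. C4-N5 breaks. N6-C4 rises to a double bond. The hydrogens on N5 stay where they are, and so does the methyl group on N6.

I trace the reacting atoms round: C7, N6, C4, N5, and back to C7 through the new bond. At the transition state the reacting atoms form a ring of four atoms.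

My questions are these. Where on the path does the transition state lie? How high is it? How does the new bond to C7 compare with the bond between C4 and N5 at the top? Does the path pause anywhere?

I need conventions in place to go on. For bonding, the bond orders are of Wiberg's kind, in the IAO basis and the charges are IAO charges. For energies, what follows is electronic energy at B3LYP-D3(BJ)/def2-SVP in the gas phase wherever nothing else is named, with each barrier counted from the minimum at the reactant end of the path.

I take the shape of the path as my starting question. The path has a single stage. That leaves one saddle point to locate.

I go to the middle of the stretch and look at C7, which now has a nitrogen on either side, and at the link from C4 to N5. 51% into the stretch of the path in which the bonds change, the electronic energy at B3LYP-D3(BJ)/def2-SVP in the gas phase stands at 68.6 kcal/mol above the minimum at the reactant end of the path; N5-C7 is 1.67 Å long (bond order 0.64), N6-C7 is 1.69 Å long (0.67), C4-N5 is 1.54 Å long (0.80).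

Where is the top relative to this point? In the calculation, the transition state lies at 54% of the stretch of the path in which the bonds change. By another measure, judged by how far the bond changes have come, the transition state is central.

Now the height. The climb comes out as a 69.6 kcal/mol barrier in electronic energy above the minimum at the reactant end of the path at B3LYP-D3(BJ)/def2-SVP in the gas phase. On the same geometries a second method yields a 69.1 kcal/mol barrier in electronic energy above the minimum at the reactant end of the path at ωB97M-V/def2-TZVP//B3LYP-D3(BJ)/def2-SVP in the gas phase.

Next, the comparison at the top. Of the new bond and the carbonyl-amino bond, N5-C7 is further along than C4-N5 at the transition state.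

I also want a marker for each of the three bonds along the path. For the bond that forms, N5-C7 reaches half of its change at 49% of the stretch of the path in which the bonds change. For the old vinyl link, N6-C7 reaches half of its change at 55% of that stretch. For the third, C4-N5 reaches half of its change at 68% of that stretch.

What remains is the product end. There I look at whether the two fragments still hold on to each other, through C7 and N6 on one side and through C4 and N5 on the other. I also look at what N5 has made of its bond to the vinyl carbon. 99% into the stretch of the path in which the bonds change, the electronic energy at B3LYP-D3(BJ)/def2-SVP in the gas phase stands at 33.4 kcal/mol above the minimum at the reactant end of the path; N5-C7 is 1.39 Å long (bond order 1.13), N6-C7 is 2.54 Å long (0.02), C4-N5 is 2.29 Å long (0.10).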